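Student: If I quote a barrier for this hydrogen shift, how far does the number depend on the level named beside it?

Tutor: Let us start with the molecule as it is drawn, `O[C@@H]1[C@@H]2[O:9][CH2:8][C@H:7]12`. A three-membered carbon ring carries a hydroxyl group on one of its carbons. The other two ring carbons are shared with a four-membered ring that holds the oxygen O9 and the methylene carbon C8. C8 sits between O9 and C7, and it bears the hydrogen H8. C7 is a ring-fusion carbon with one hydrogen of its own.

Now the product, `O[C@@H]1[C@H]([O+:9]=[CH-:8])[CH2:7]1`. The four-membered ring is gone and the three-membered carbon ring remains, still with its hydroxyl group. C7 has become a methylene carbon, and C8 hangs on O9 alone, drawn with a negative formal charge next to a positive one on O9. Reading the two drawings side by side, C7-C8 breaks, C8-H8 breaks, and C7-H8 forms. C8-O9, single in the reactant, rises to a double bond in the drawn product. At the saddle point the atoms C7, C8 and H8 make a three-membered ring, with H8 passing from one carbon to its neighbour, and the change in C8-O9 lies outside that ring.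

The saddle point and the minima on both sides of it were optimised at B3LYP-D3(BJ)/def2-SVP. Each further level is a single point on those structures. A word on conventions comes next: unless something else is named, an energy here is an electronic energy at B3LYP-D3(BJ)/def2-SVP in the gas phase, and a barrier is counted from the minimum at the reactant end of the path.

How high is the climb at the level of the geometries, and what does each further level give for it? Listing them one after another, on the geometries optimised at B3LYP-D3(BJ)/def2-SVP, the saddle point's and those of the minima on both sides, the barrier in electronic energy above the minimum at the reactant end of the path in the gas phase comes to 85.1 kcal/mol at B3LYP-D3(BJ)/def2-SVP, 85.3 kcal/mol at B3LYP/def2-SVP, 86.5 kcal/mol at M06-2X/def2-TZVP and 85.5 kcal/mol at ωB97M-V/def2-TZVP.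

What does the step cost from end to end? At the level of the geometries the calculation finds a reaction energy of 46.1 kcal/mol in electronic energy between the minima at the two ends of the path at B3LYP-D3(BJ)/def2-SVP in the gas phase. Leaving out the dispersion term yields a reaction energy of 46.2 kcal/mol in electronic energy between the minima at the two ends of the path at B3LYP/def2-SVP//B3LYP-D3(BJ)/def2-SVP in the gas phase. The third level in the list has a reaction energy of 47.6 kcal/mol in electronic energy between the minima at the two ends of the path at M06-2X/def2-TZVP//B3LYP-D3(BJ)/def2-SVP in the gas phase. The fourth has a reaction energy of 47.4 kcal/mol in electronic energy between the minima at the two ends of the path at ωB97M-V/def2-TZVP//B3LYP-D3(BJ)/def2-SVP in the gas phase.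

That leaves your actual question, the shifts of the barrier against the level of the geometries, in the same order. To begin, going from B3LYP-D3(BJ)/def2-SVP to B3LYP/def2-SVP//B3LYP-D3(BJ)/def2-SVP, in electronic energy in the gas phase, moves the barrier, counted from the minimum at the reactant end of the path, by 0.3 kcal/mol, which counts as about the same. Next, going from B3LYP-D3(BJ)/def2-SVP to M06-2X/def2-TZVP//B3LYP-D3(BJ)/def2-SVP, in electronic energy in the gas phase, raises the barrier, counted from the minimum at the reactant end of the path, by 1.5 kcal/mol. Finally, going from B3LYP-D3(BJ)/def2-SVP to ωB97M-V/def2-TZVP//B3LYP-D3(BJ)/def2-SVP, in electronic energy in the gas phase, moves the barrier, counted from the minimum at the reactant end of the path, by 0.4 kcal/mol, which counts as about the same.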